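Student: When this ring gives up a molecule of hydrogen, what happens to the two bonds from carbon to hydrogen on the way?

Let us start at the reactant end of the path, where every bond is still as drawn. The reactant is `C[C@@H]1O[CH2:7][CH:3]=[CH:9][CH2:8]1`, a ring of six atoms: one oxygen and five carbons. One of these carbons carries a methyl group. That carbon is joined on one side to the ring oxygen and on the other side to C8. Going on round the ring from C8 we meet C9, then C3, then C7, and C7 is joined to the oxygen again. The one double bond of the ring lies between C3 and C9. So C7 and C8 are the two saturated carbons on either side of that double bond. C7 carries H7 and C8 carries H8.

Now look at the products, `C[C@@H]1O[CH:7]=[CH:3][CH:9]=[CH:8]1` and `[H][H]`. The hydrogen molecule is made of H7 and H8, so three things are plain from the drawings. C7-H7 breaks. C8-H8 breaks. H8-H7 forms. The ring has to make up for the two lost hydrogens: C8-C9 rises to a double bond, C9-C3 drops to a single bond, and C3-C7 rises to a double bond. Count the atoms that take part, namely H7, C7, C3, C9, C8 and H8, and you see that the reacting atoms form a ring of six atoms at the transition state.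

That leaves several questions which the drawings do not answer. Do the two hydrogens leave their carbons one after the other, or do they go as a pair? Where on the path does the transition state lie? And how high is the climb?

Two conventions are needed to follow the path. For the energies, barriers are counted from the minimum at the reactant end of the path; unless something else is named they are given in electronic energy, in the gas phase, at B3LYP-D3(BJ)/def2-SVP. For the bonds, bond orders are Wiberg bond orders in the IAO basis and charges are IAO charges.

Take a point near the start of the stretch and look at the gap between H7 and H8, and at how each hydrogen stands to its own carbon: at 7% of the stretch of the path in which the bonds change the electronic energy at B3LYP-D3(BJ)/def2-SVP in the gas phase is 31.3 kcal/mol above the minimum at the reactant end of the path, with H8-H7 at 1.49 Å (bond order 0.05), C8-H8 at 1.19 Å (0.85), C7-H7 at 1.23 Å (0.84).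

Next, where is the top? The calculation places it precisely: the transition state comes at 43% of the stretch of the path in which the bonds change. The height there comes out as a barrier of 61.1 kcal/mol in electronic energy above the minimum at the reactant end of the path at B3LYP-D3(BJ)/def2-SVP in the gas phase. With the energy taken again on the same geometry, the calculation gives a barrier of 66.6 kcal/mol in electronic energy above the minimum at the reactant end of the path at ωB97M-V/def2-TZVP//B3LYP-D3(BJ)/def2-SVP in the gas phase.

Now go just beyond the top and look at the same three distances again, asking yourself whether the two hydrogens now belong to each other or to the ring: at 52% of the stretch of the path in which the bonds change the electronic energy at B3LYP-D3(BJ)/def2-SVP in the gas phase is 60.0 kcal/mol above the minimum at the reactant end of the path, with H8-H7 at 0.88 Å (bond order 0.66), C8-H8 at 1.68 Å (0.25), C7-H7 at 1.71 Å (0.23).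

Set the values for the two breaking bonds side by side at each of these points and judge for yourself. That brings us back to your question about the two hydrogens, and here the calculation is clear: along the path C7-H7 and C8-H8 change together.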